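`CCC/[CH:5]=[N+:2]1/CCC(=O)[N-:1]1.[CH2:4]=[O:7]`

Two bonds have to be made here, C5-O7 and N1-C4, and we can read them straight off the reaction as we have it on the board: `CCC/[CH:5]=[N+:2]1/CCC(=O)[N-:1]1.[CH2:4]=[O:7]>>CCC[C@@H:5]1[N:2]2CCC(=O)[N:1]2[CH2:4][O:7]1`. In the same drawing C5-N2 drops to a single bond, and O7-C4 drops to a single bond too.

Let us walk over the left side slowly. One partner carries a five-membered ring with two nitrogens next to each other. N1 bears the formal negative charge and is bonded to the ring's carbonyl carbon and to N2. N2 bears the formal positive charge, and two methylene groups link it round to that carbonyl carbon. C5 stands outside the ring, joined to N2 by a double bond, and it carries a propyl chain and a hydrogen. The other partner is formaldehyde, `[CH2:4]=[O:7]`, with C4 doubly bonded to O7.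

Now the right side. A second five-membered ring appears, fused to the old one along the nitrogen-nitrogen bond, and the formal charges are gone. We trace that new ring atom by atom: from C5 to O7, on to C4, to N1, to N2 and back to C5.

As drawn, from left to right, this step is a 1,3-dipolar cycloaddition of an azomethine imine to a carbonyl group.

We fix our terms now: unless something else is named, an energy here is an electronic energy at B3LYP-D3(BJ)/def2-SVP in the gas phase and a barrier is counted from the complex of the two partners. So that we all speak alike about the bonds, by bond order is meant the Wiberg bond order in the IAO basis, by charge the IAO charge.

Our eyes stay on the two gaps, C5 to O7 and N1 to C4, as we move along from the left-hand end. 24% of the way along the stretch of the path in which the bonds change, the electronic energy at B3LYP-D3(BJ)/def2-SVP in the gas phase lies 5.4 kcal/mol above the complex of the two partners; C5-O7 measures 2.34 Å (bond order 0.10), N1-C4 measures 2.19 Å (0.24).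

Where on the way does the transition state lie? The transition state is reached at 53% of the stretch of the path in which the bonds change. How high does it stand? The calculation gives a 10.5 kcal/mol barrier above the complex of the two partners, in electronic energy at B3LYP-D3(BJ)/def2-SVP in the gas phase. Right beside that number we set a 10.2 kcal/mol barrier above the complex of the two partners, in electronic energy at ωB97M-V/def2-TZVP//B3LYP-D3(BJ)/def2-SVP in the gas phase. How far have the forming bonds come at the transition state? At the transition state the two forming bonds stand, on average, at 41% of their change in bond order; under 40% counts as early and over 60% as late, so it is central; the per cent of the stretch measures something else, the place on the way.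

We read the same two pairs of atoms once more, C5 with O7 and N1 with C4, on the other side of the transition state. 75% of the way along the stretch of the path in which the bonds change, the electronic energy at B3LYP-D3(BJ)/def2-SVP in the gas phase lies 3.4 kcal/mol above the complex of the two partners; C5-O7 measures 1.78 Å (bond order 0.62), N1-C4 measures 1.66 Å (0.78). The point at 75% of that stretch is not the path's end: its energy stands 20.0 kcal/mol above the minimum at the product end of the path. Next comes a reaction energy that comes to -16.6 kcal/mol between the minima at the two ends of the path, in electronic energy at B3LYP-D3(BJ)/def2-SVP in the gas phase.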